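How high is the barrier for the palladium complex drawn here, which holds a boronate through one of its oxygens? `[Pd+:1]([c:3]1c2ccc(cc2nn1CC)N/C(=C1\C(C=C(OC1=O)C)=O)C)(<-[P:5](C(C)C)(C(C)C)C(C)C)<-[OH:6][B-:4]([c:2]1ccc(F)cc1)(O)O>>[Pd:1]([c:2]1ccc(F)cc1)(<-[P:5](C(C)C)(C(C)C)C(C)C)([c:3]1n(nc2c1ccc(c2)N/C(C)=C1/C(OC(=CC1=O)C)=O)CC)<-[OH:6][B:4](O)O`

A neural network potential named OrbMol v2 gave both geometries and energies.

On the left of the arrow, Pd1 carries a carbon, a phosphorus and an oxygen. The carbon, C3, belongs to the five-membered ring of an indazole, and the nitrogen next to C3 bears an ethyl group. The benzene ring of that indazole carries an amine nitrogen, which leads to an alkene carbon with a methyl group. The other alkene carbon sits in a six-membered ring that holds a lactone, a ketone and a second methyl group. This long side chain keeps all its atoms in the same order across the arrow. P5 belongs to triisopropylphosphine. The oxygen, O6, is a hydroxyl group attached to B4, and B4 also holds two further hydroxyl groups and a fluorophenyl ring, attached through C2. The drawing puts a plus charge on Pd1 and a minus charge on B4; on the right of the arrow both charges are gone, and O6 remains on Pd1 as part of boric acid. The fluorophenyl ring is the group that moves.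

The change drawn is a transmetalation from boron to palladium.

Pd1-C2 forms and C2-B4 breaks. Where does C2 stand before the ring moves, and how far along is the passage at the transition state? The drawing leaves it out, but C2 bridges B4 and Pd1 from the start. The angle Pd1-C2-B4 moves from 84° before the step to 75° at the saddle. Pd1-C2 reads 2.14 Å at the saddle point, against 2.31 Å before the step and 2.03 Å after the step, and C2-B4 runs from 1.66 Å before the step to 2.01 Å at the saddle. At the transition state the total of the angles between the oxygens at B4 comes to 343°; it is 329° before the step and 360° after the step.

How do the groups stand round palladium? At the saddle point C2 stands opposite P5, and O6 opposite C3. The angle P5-Pd1-C2 moves from 174° in the transition state to 178° after the step. Does the bond Pd1-C3 take part in the motion? Pd1-C3 goes from 1.97 Å through 1.97 Å in the transition structure to 1.96 Å.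

The potential stands in for ωB97M-V/def2-TZVPD.

That leaves the energies, taken along this same path.

Barriers count from the first minimum, in gas-phase electronic energy.

The path from the boronate complex to the boric acid complex carries a barrier of 12.6 kcal/mol.

The path was followed from one initial conformer.

The end lies at -0.5 kcal/mol against the start, which counts as level.

No further arrangement of the groups round palladium was computed.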